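Start with the drawing: `F/[CH:3]=[CH:5]/[CH:2]=[CH2:4].Fc1cccc([CH:7]=[O:8])c1>>Fc1cccc([C@H:7]2[CH2:4][CH:2]=[CH:5][C@H:3](F)[O:8]2)c1`. C3 carries a fluorine and sits at one end of the diene, C4 is the bare methylene end, and C7 is the aldehyde carbon, attached to a benzene ring that has a fluorine meta to it. O8 is the aldehyde oxygen. Two new bonds are drawn, C4-C7 and C3-O8, and they close a six-membered ring in which C2-C5 gains double-bond character while C2-C4, C3-C5 and C7-O8 drop from double to single bonds.

The step drawn here, read from left to right, is a hetero-Diels-Alder reaction of a diene with a heterodienophile.

The forecaster reasoned that a carbonyl group would be a poor partner with no acid or metal to polarize it. It reasoned that the fluorine on C3 would do little for the diene and that the ring fluorine would withdraw further. It thought that neither partner would be strongly activated. It expected the climb to reflect that poor pairing. For the whole step the forecaster reasoned that two pi bonds would be traded for two sigma bonds. It expected the strong carbonyl bond to cost some of the gain, and it expected the fluorine on the carbon next to the ring oxygen to give some back.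

For the numbers that follow, unless the sentence names something else, read every energy as electronic energy at ωB97M-V/def2-TZVP on geometries from B3LYP-D3(BJ)/def2-SVP in the gas phase and every barrier as measured from the separated molecules. This step's numbers are for its exo transition state, which lies above the endo one. The calculation finds a barrier of 23.4 kcal/mol at ωB97M-V/def2-TZVP//B3LYP-D3(BJ)/def2-SVP in the gas phase, in electronic energy, above the separated molecules for this step. The blind forecast of 29.0 kcal/mol for the barrier in electronic energy above the separated molecules at ωB97M-V/def2-TZVP//B3LYP-D3(BJ)/def2-SVP in the gas phase was 5.6 kcal/mol too high.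

The same saddle point can be quoted in several kinds of energy. Next on the ladder stands a barrier of 25.2 kcal/mol at ωB97M-V/def2-TZVP//B3LYP-D3(BJ)/def2-SVP in the gas phase, in electronic energy with zero-point energy, above the separated molecules. Then comes a barrier of 24.3 kcal/mol at ωB97M-V/def2-TZVP//B3LYP-D3(BJ)/def2-SVP in the gas phase, in enthalpy, above the separated molecules. The free energy of activation is the free energy difference between the saddle point and the starting point, the quantity that sets how fast a step runs. Here the climb comes out as a barrier of 38.4 kcal/mol at ωB97M-V/def2-TZVP//B3LYP-D3(BJ)/def2-SVP in the gas phase, in free energy (harmonic, 1 atm), above the separated molecules. The same saddle point also carries a barrier of 36.5 kcal/mol at ωB97M-V/def2-TZVP//B3LYP-D3(BJ)/def2-SVP in the gas phase, in free energy (harmonic, 1 M), above the separated molecules. Another treatment gives a barrier of 39.3 kcal/mol at ωB97M-V/def2-TZVP//B3LYP-D3(BJ)/def2-SVP in the gas phase, in free energy (low modes after Grimme, 1 atm), above the separated molecules. The final entry on the ladder is a barrier of 37.4 kcal/mol at ωB97M-V/def2-TZVP//B3LYP-D3(BJ)/def2-SVP in the gas phase, in free energy (low modes after Grimme, 1 M), above the separated molecules.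

The count can also begin at the complex that the two partners form. From that zero the calculation arrives at a barrier of 25.8 kcal/mol at ωB97M-V/def2-TZVP//B3LYP-D3(BJ)/def2-SVP in the gas phase, in electronic energy, above the complex of the two partners. The free-energy version of that count is a barrier of 29.5 kcal/mol at ωB97M-V/def2-TZVP//B3LYP-D3(BJ)/def2-SVP in the gas phase, in free energy (low modes after Grimme, 1 M), above the complex of the two partners. Both zeros can also be compared at the geometry stage. Counted from the complex of the two partners the barrier in electronic energy at B3LYP-D3(BJ)/def2-SVP in the gas phase is 3.5 kcal/mol higher than counted from the separated molecules. Keep basis-set superposition in mind: with a double-zeta basis, partners that sit close use each other's basis functions, so the complex and the saddle point both come out a few kcal/mol too low relative to the separated molecules.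

Now to where the step leads. The path shows a -31.0 kcal/mol reaction energy at ωB97M-V/def2-TZVP//B3LYP-D3(BJ)/def2-SVP in the gas phase, in electronic energy, between the minima at the two ends of the path. Next comes a -26.7 kcal/mol reaction energy at B3LYP-D3(BJ)/def2-SVP in the gas phase, in electronic energy, between the minima at the two ends of the path. The free molecules give a -33.5 kcal/mol reaction energy at ωB97M-V/def2-TZVP//B3LYP-D3(BJ)/def2-SVP in the gas phase, in electronic energy, between the separate, relaxed molecules of the two sides. The blind forecast of -17.0 kcal/mol for the reaction energy in electronic energy between the separate, relaxed molecules of the two sides at ωB97M-V/def2-TZVP//B3LYP-D3(BJ)/def2-SVP in the gas phase was 16.5 kcal/mol too high.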